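`C1C[N+:6]([O-:8])=[CH:3]C1.CN(C)[C:5]#[N:7]`

The ring of five atoms where the bonds change is C3, N6, O8, C5, N7, in `C1C[N+:6]([O-:8])=[CH:3]C1.CN(C)[C:5]#[N:7]>>CN(C)[C:5]1=[N:7][C@@H:3]2CCC[N:6]2[O:8]1`. C3, N6 and O8 come from one molecule, C5 and N7 from the other. The molecule on the left is a cyclic nitrone: a five-membered ring of N6, C3 and three methylene carbons, with C3 double-bonded to N6. N6 carries the formal positive charge, and O8, attached to N6, the formal negative charge. C3 has one hydrogen and a ring methylene as its other neighbours, and N6 also has a ring methylene beside it. The molecule on the right is dimethylcyanamide: a cyano group, C5 triple-bonded to N7, with a dimethylamino group on C5. N7 is terminal and bears nothing else. Two bonds form: C3-N7 joins the nitrone's ring carbon to the cyano nitrogen, and O8-C5 joins the nitrone's oxygen to the cyano carbon. C3-N6 drops to a single bond, and N7-C5 goes from triple to double. New in the product is a five-membered ring sharing C3 and N6 with the old one; C3 now bears N7, C5 bears O8, and the formal charges are gone.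

For this reaction's class there is a card (the numbers of one class's reactions, counted together), made from 32 reactions that we computed ourselves; as drawn, each is a 1,3-dipolar cycloaddition of a nitrone to a nitrile; these reactions all pair a nitrone with a cyanoformate ester, a carbamoyl cyanide, a sulfonyl cyanide or an N,N-disubstituted cyanamide. Measured from the separated molecules, every barrier here is an electronic energy at ωB97M-V/def2-TZVP//B3LYP-D3(BJ)/def2-SVP in the gas phase. The card's median barrier is 7.8 kcal/mol, and eight of ten of its barriers lie between 3.2 kcal/mol and 12.9 kcal/mol. The card checks itself: one member is left out and estimated by the median of the rest, and so each in turn; the mean miss is 3.6 kcal/mol, and 19% of the members are met within two kcal/mol. Estimated from the other members alone, this reaction's barrier is 8.3 kcal/mol. The barrier that the calculation finds for this reaction is 7.4 kcal/mol. The range of eight in ten of the card's barriers has this one inside it. The estimate stands 0.9 kcal/mol too high, which is smaller than the 3.6 kcal/mol that the card errs by on the mean. At the saddle point, C3-N7 measures 1.98 Å to 2.14 Å in eight of ten of the card's reactions, 2.07 Å by the card's estimate and 2.06 Å in the calculation; O8-C5 measures 1.76 Å to 1.98 Å in eight of ten of the card's reactions, 1.82 Å by the card's estimate and 1.96 Å in the calculation.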